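In the reactant `C[C:8]#[N+:4][C-:1]([CH:2]=[C:5](C)[CH3:6])c1cc(F)cc(F)c1`, the nitrile carbon C8 bears a methyl group, and C1, next to the nitrogen N4, bears a phenyl ring with fluorine at both meta positions as well as the vinyl group C2-C5. At the far carbon of that vinyl group, C5, stand two methyl groups, and the carbon of one of them is C6. The product is `C=C(C)/C=C(\N=C\C)c1cc(F)cc(F)c1`, and the step as drawn, with its reacting atoms labelled, is `C[C:8]#[N+:4][C-:1](c1cc(F)cc(F)c1)[CH:2]=[C:5](C)[CH3:6]>>C/[CH:8]=[N:4]/[C:1](c1cc(F)cc(F)c1)=[CH:2]\[C:5](C)=[CH2:6]`. As drawn, from left to right, this step is a [1,6] shift of hydrogen from a methyl group, cis to the dipole on the far carbon of the vinyl group, to the nitrile carbon of a C-vinyl nitrile ylide, giving a 2-azatriene.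

The reactant is drawn with two formal charges on adjacent atoms, plus on N4 and minus on C1. The product is an open chain of six heavy atoms, running from C8 through N4, C1, C2 and C5 to C6, and it is drawn with three double bonds and free of formal charges. H6 is one of the three hydrogens on C6 in the reactant. The H6-C6 bond breaks, and the H6-C8 bond forms in the same step. C8 carries the former H6 and its methyl group on the product side, and C6 is a methylene end with its two remaining hydrogens. The C6-C5 bond rises to a double bond, the C5-C2 bond drops to a single bond, and the C2-C1 bond rises to a double bond. The carbon-nitrogen triple bond of the reactant is a carbon-nitrogen double bond in the product.

In this class one molecule becomes another; the geometries, the harmonic frequencies and the energies all come from one level, B3LYP-D3(BJ)/def2-SVP in the gas phase; both reaction energies are differences between the reactant and the product, each at its lowest located minimum, product side less reactant side; free energies are for ideal gases at 298.15 K, each species at 1 atm; the entropy term of a correction is minus that temperature times the change of entropy, so a loss of entropy gives it a plus sign. For this step the calculation gives a reaction energy of -18.1 kcal/mol in electronic energy and of -16.1 kcal/mol in free energy: its correction is +2.0 kcal/mol. The entropy term alone comes to +1.4 kcal/mol: as many molecules leave as entered, and what changes is mostly vibration; zero-point energy and thermal enthalpy make up the other +0.6 kcal/mol of the correction. Taking every class together, over 17,607 computed steps in which one molecule becomes another, none larger than 26 non-hydrogen atoms, the median of the corrections is +0.1 kcal/mol and four in five fall between -1.6 kcal/mol and +3.1 kcal/mol; without a class to go by, the rule by the count of molecules gives the estimate: the electronic reaction energy itself, with a margin of 3.0 kcal/mol. The 166 steps counted for this class have their median correction at +2.2 kcal/mol, and four in five of the corrections lie between +1.3 kcal/mol and +3.2 kcal/mol; this step's own correction lies inside that range. For a further step of the class: add 2.2 kcal/mol to its electronic reaction energy to obtain the one in free energy; margin 1.0 kcal/mol (how far that range reaches from its median: at least four in five of the counted steps stay within that margin); both margins are on the correction between the two kinds of energy, neither on the level's own error. Worked on this step, the rule by the count of molecules keeps -18.1 kcal/mol; the calculation has -16.1 kcal/mol; the two lie 2.0 kcal/mol apart, inside the count's margin of 3.0 kcal/mol. With the class known, -18.1 kcal/mol plus 2.2 kcal/mol comes to -15.9 kcal/mol, which leaves 0.2 kcal/mol to the computed -16.1 kcal/mol, inside the class's margin of 1.0 kcal/mol; on this step the class's rule is the closer of the two.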